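Groups first, as drawn in `CO[C:5](C)=[C:6]=O.C1COC([CH:3]=[O:7])O1>>CO[C@:5]1(C)[C:6](=O)[O:7][C@H:3]1C1OCCO1`. C5 carries a methoxy group and a methyl group and is double-bonded to C6. C6 has just two neighbours, C5 and its own oxygen, with a double bond to each. That makes the first molecule a ketene, and neither C5 nor C6 carries a hydrogen.

The second molecule is an aldehyde. C3 carries one hydrogen and is double-bonded to O7. Its remaining neighbour is a ring carbon with one hydrogen and two ring oxygens. That ring has five atoms, three carbons and two oxygens, and it is a cyclic acetal.

Now the changes. The two molecules join at two places: C5-C3 forms and C6-O7 forms. C5-C6 drops to a single bond, and C3-O7 drops to a single bond.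

The product has a new ring of four atoms, three carbons and one oxygen. C6 is now an ester carbonyl carbon, and O7 is the ring oxygen between C6 and C3. C5 and C3 are both stereocentres, each with its configuration drawn.

As drawn, this reaction is a [2+2] cycloaddition of a ketene with a carbonyl compound to a beta-lactone; a card (a summary in numbers, counted over reactions of one class) of that class is counted over 43 such reactions that we have computed ourselves; without exception they pair dichloroketene, or a ketene with a methyl group and a further group on its end carbon, with an aliphatic aldehyde. Measured from the separated molecules, every barrier here is an electronic energy at ωB97M-V/def2-TZVP//B3LYP-D3(BJ)/def2-SVP in the gas phase. The card's median barrier is 20.5 kcal/mol, and eight of ten of its barriers lie between 14.8 kcal/mol and 26.1 kcal/mol. How far the median of the others carries as an estimate, the members show: left out in turn and given it, they are missed by 3.4 kcal/mol on the mean; for 37% of them it lies within two kcal/mol. Made without this reaction, the estimate is 20.5 kcal/mol. This reaction's barrier from the calculation itself is 14.2 kcal/mol. Against the card's middle eight tenths this barrier lies under the span's lower end. The estimate is 6.3 kcal/mol too high; this miss is larger than the card's mean error, 3.4 kcal/mol. At the saddle point, in eight of ten of the card's reactions C5-C3 measures between 2.11 Å and 2.60 Å; the card's estimate is 2.39 Å, the calculated length 2.40 Å; in eight of ten of the card's reactions C6-O7 measures between 1.58 Å and 2.08 Å; the card's estimate is 1.86 Å, the calculated length 1.98 Å.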